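In `C/[C:1]([CH-:7][N+:5]#[C:9]c1ccc(Cl)cc1)=[N:3]\C1CC1>>C[c:1]1[cH:7][n:5][c:9](-c2ccc(Cl)cc2)[n:3]1C1CC1` the bond to make is C9-N3, and no bond between the labelled atoms is lost outright. The step drawn here, read from left to right, is a ring closure of a C-imidoyl nitrile ylide to an imidazole. The reactant, `C/[C:1]([CH-:7][N+:5]#[C:9]c1ccc(Cl)cc1)=[N:3]\C1CC1`, is an open chain whose labelled atoms run N3, C1, C7, N5, C9, so the two ends of that chain are the atoms that have to meet. At one end, C9 carries a para-chlorophenyl group and is triply bonded to N5, and N5 bears the formal positive charge. Next along, C7 bears one hydrogen and the formal negative charge. C1 carries a methyl group and is doubly bonded to N3, the other end of the chain, and N3 carries a cyclopropyl group. The product is `C[c:1]1[cH:7][n:5][c:9](-c2ccc(Cl)cc2)[n:3]1C1CC1`, an imidazole, and what is new in it is the five-membered ring closed by C9-N3. C9 now sits between the two ring nitrogens with its aryl group, N3 has three carbon neighbours, and both formal charges are gone. Written with alternating bonds, the ring has C7-C1 risen to a double bond and C1-N3 dropped to a single bond, while C9-N5 goes from a triple to a double bond. Both barriers are electronic energies in the gas phase, counted from the reactant at its lowest located minimum, on geometries from B3LYP-D3(BJ)/def2-SVP. From M06-2X/def2-TZVP to ωB97M-V/def2-TZVP this step's barrier goes from 4.0 kcal/mol to 1.5 kcal/mol: by -2.5 kcal/mol. In its class, 77 steps computed alike, the same change comes to -1.3 kcal/mol in the median and to between -1.8 kcal/mol and +0.8 kcal/mol in eight of ten: this step lies under the lower end of that span. In size the class's median move, -1.3 kcal/mol, stays under the allowance, so the allowance matters more; take what M06-2X/def2-TZVP gives for the barrier of a next step computed alike, add the class's median, and the result estimates the ωB97M-V/def2-TZVP barrier within an allowance of 2.1 kcal/mol: eight of ten or more of the counted steps lay inside. With no median added, this step's two barriers, 4.0 kcal/mol and 1.5 kcal/mol, are 2.5 kcal/mol apart; the sum with the median is 2.7 kcal/mol, 1.2 kcal/mol the distance left: within the allowance; that allowance is the span's longer side from the median: a step can lie beyond the end nearer the median and within the allowance. The 77 steps counted do not include this step.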